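`[H]/N=[C:2](\[C:8](O)=[O:6])[C:1](N)=O`

C1-O6 is the bond to form and C1-C2 the bond to break in the step drawn as `[H]/N=[C:2](\[C:8](O)=[O:6])[C:1](N)=O>>N=[C:2]=[C:8](O)[O:6][C:1](N)=O`. A carbon-oxygen bond forms, a carbon-carbon bond breaks, a carbon-carbon single bond becomes a double bond and a carbon-oxygen double bond becomes a single bond: this step and the other members of its class, steps that start from one molecule, taken from two public data sets and computed anew, share this pattern of bonds. The class takes in which changing bonds share an atom and leaves out all else in a structure; in size the members go up to 10 non-hydrogen atoms.

The reactant `[H]/N=[C:2](/[C:1](N)=O)[C:8](=[O:6])O` is an open chain of three carbons, C1, C2 and C8, with C2 in the middle. C2 carries a doubly bonded imino group, whose nitrogen bears one hydrogen, and it has single bonds to both carbon neighbours. C1 is the carbon of a primary amide and holds an amino group and a carbonyl oxygen. C8 is the carbon of a carboxylic acid and holds a hydroxyl group and the doubly bonded oxygen O6. In the reactant, O6 and C1 share no bond: they are linked only through C8 and C2. At the saddle point, C1, C2, C8 and O6 make up a ring of four atoms. In the same step C1-C2 breaks, C1-O6 forms, C8-C2 rises to a double bond and C8-O6 drops to a single bond. In the product `N=[C:2]=[C:8](O)[O:6][C:1](N)=O`, C2 now bears two double bonds, one to the imino nitrogen and one to C8. C8 bears the hydroxyl group and O6, and the new oxygen bridge through O6 ties C8 to C1, the carbon of the amide group.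

The two barriers are taken from the minimum at the reactant end of the path; one level serves throughout, B3LYP-D3(BJ)/def2-SVP, for geometries and harmonic frequencies too; free energies are for an ideal gas at 1 atm, 298.15 K; in this class one molecule passes through the saddle point. To the electronic barrier are added the changes in zero-point energy and thermal enthalpy and the entropy term, which is minus the temperature times the change in entropy. In electronic energy the barrier is 81.0 kcal/mol, in free energy 79.1 kcal/mol: this step's correction comes to -1.9 kcal/mol. Among 244 steps of this class the correction runs from -3.2 kcal/mol to -0.4 kcal/mol in four cases of five, with -1.8 kcal/mol as its median; the step told here lies inside that range. With 1.8 kcal/mol taken off, the electronic barrier met the barrier in free energy within 1.4 kcal/mol in at least four of five counted steps; the same serves for a further step of the class. 81.0 kcal/mol less 1.8 kcal/mol leaves 79.2 kcal/mol; computed: 79.1 kcal/mol; the gap, 0.1 kcal/mol, lies inside the margin.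

How often such an estimate holds was counted on some computed cases of the class; for further cases it may hold less often.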